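Exam question: trace the step `N#CC[C:9]1=[CH:2][C:4](=O)[CH2:7]1>>N#CC[C:9]([CH:2]=[C:4]=O)=[CH2:7]` from the reactant end of the path to the product end, and state where its transition state lies and how high its barrier stands.

At the reactant end, `N#CC[C:9]1=[CH:2][C:4](=O)[CH2:7]1` holds a four-membered ring of C9, C2, C4 and C7. Going round the ring, the bonds are C2-C9, C4-C2, C4-C7 and C9-C7. C2-C9 is drawn as the ring's double bond, and the other three are drawn single. C4 carries the carbonyl oxygen, C2 carries one hydrogen, and C7 is the ring's methylene carbon. C9 bears the cyanomethyl group, whose bonds are drawn alike on both sides of the reaction.

On the other side, `N#CC[C:9]([CH:2]=[C:4]=O)=[CH2:7]` has no ring. C4 is doubly bonded to C2 and keeps its double bond to oxygen, so it carries two double bonds. C9 is doubly bonded to C7, and C2-C9 is drawn single. Reading one drawing against the other gives the changes. C4-C7 breaks. C9-C7 rises to a double bond, C2-C9 drops to a single bond, and C4-C2 rises to a double bond.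

The step drawn here, read from left to right, is an electrocyclic ring opening of a cyclobutenone to a vinylketene.

The progress of the breaking bond needs a measure, and by bond order is meant the Wiberg bond order in the IAO basis. The energies need a convention too: unless something else is named, barriers are counted from the minimum at the reactant end of the path and given in electronic energy, in the gas phase, at B3LYP-D3(BJ)/def2-SVP. The path has a single stage.

The bond to look at on the climb is C4-C7: the point at 7% of the stretch of the path in which the bonds change has an electronic energy at B3LYP-D3(BJ)/def2-SVP in the gas phase of 9.3 kcal/mol above the minimum at the reactant end of the path, with 1.70 Å for C4-C7 (bond order 0.85).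

Where does the transition state lie? The transition state is reached at 54% of the stretch of the path in which the bonds change. Early or late is judged here by the bond order: the breaking bond has come 54% of its way at the transition state (early under 40%, late over 60%), which makes it central; the place on the way, in per cent of the stretch, is a second measure.

At which place on the stretch has C4-C7 come to the middle of its change? C4-C7 is half changed at 51% of the stretch of the path in which the bonds change.

How high is the barrier? The step has a barrier that comes to 25.1 kcal/mol above the minimum at the reactant end of the path, in electronic energy at B3LYP-D3(BJ)/def2-SVP in the gas phase, beside a barrier that comes to 27.9 kcal/mol above the minimum at the reactant end of the path, in electronic energy at ωB97M-V/def2-TZVP//B3LYP-D3(BJ)/def2-SVP in the gas phase.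

What is left of C4-C7 beyond the transition state? The point at 96% of the stretch of the path in which the bonds change has an electronic energy at B3LYP-D3(BJ)/def2-SVP in the gas phase of 10.8 kcal/mol above the minimum at the reactant end of the path, with 2.42 Å for C4-C7 (bond order 0.12).

The point at 96% of that stretch is not the path's end: its energy stands 14.3 kcal/mol above the minimum at the product end of the path. The calculation assigns the step a -3.5 kcal/mol reaction energy between the minima at the two ends of the path, in electronic energy at B3LYP-D3(BJ)/def2-SVP in the gas phase.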